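`C/[N:3]=[CH:5]/N.C=[CH:7][NH:8]C`

Notes to self on this step. N3 carries a methyl group and is double-bonded to C5, and C5 carries an amino group and one hydrogen. In the partner, C7 carries a terminal methylene through a double bond. N8 sits on C7 and has a methyl group and a hydrogen. The reaction as drawn is `C/[N:3]=[CH:5]/N.C=[CH:7][NH:8]C>>C=[CH:7][CH:5](N)[N:3](C)[NH:8]C`. C7-C5 forms, N8-N3 forms, N8-C7 breaks, and C5-N3 drops to a single bond. The reacting atoms C7, C5, N3 and N8 make a ring of four atoms at the transition state.

The forecaster reasoned that a four-centre exchange of this kind would be orbital-forbidden and expensive. It argued that charge separation in the gas phase would also push the barrier up. The forecaster mistook C7 for the nucleophilic carbon, which in this enamine is the terminal methylene, and pictured C5 as electrophilic, so on that view C7 should attack C5 in a first stage. It reasoned that N8 would then move from C7 onto N3 in a second stage. The forecaster thought that N8 would have to release C7 before the weak nitrogen-nitrogen bond could be made, so N8-C7 should change ahead of N8-N3. The forecaster judged that a product with that weak bond would make the step uphill and the transition state late.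

Now along the path. Barriers are counted from the complex of the two partners; unless something else is named they are given in electronic energy, in the gas phase, at B3LYP-D3(BJ)/def2-SVP. Bond orders are Wiberg bond orders in the IAO basis and charges are IAO charges. For C7-C5, N8-N3 and N8-C7, the calculation finds that at 1% of the stretch of the path in which the bonds change the electronic energy at B3LYP-D3(BJ)/def2-SVP in the gas phase is 32.9 kcal/mol above the complex of the two partners, with C7-C5 at 2.39 Å (bond order 0.05), N8-N3 at 2.41 Å (0.01), N8-C7 at 1.41 Å (1.08).

Where does the transition state lie? The transition state comes at 60% of the stretch of the path in which the bonds change. The saddle point has a barrier in electronic energy above the complex of the two partners at B3LYP-D3(BJ)/def2-SVP in the gas phase that comes to 96.9 kcal/mol. Beside it stands a barrier in electronic energy above the complex of the two partners at ωB97M-V/def2-TZVP//B3LYP-D3(BJ)/def2-SVP in the gas phase that comes to 97.4 kcal/mol. The blind forecast of 48.0 kcal/mol for the barrier in electronic energy above the complex of the two partners at B3LYP-D3(BJ)/def2-SVP in the gas phase lies 48.9 kcal/mol under the calculated value. For the position of the saddle point, the blind forecast that the transition state would be late does not hold: judged by how far the bond changes have come, the transition state is central.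

Do the bonds change together or one after the other? Along the path C7-C5 changes before N8-N3, and along the path N8-C7 lags behind C7-C5. In numbers, C7-C5 is half changed at 36% of the stretch of the path in which the bonds change, N8-N3 is half changed at 53% of that stretch and N8-C7 is half changed at 75% of that stretch. On the sequence of bond changes, the blind forecast that N8-C7 would change before N8-N3 along the path does not hold: along the path N8-C7 lags behind N8-N3. The forecast that the path would run in two stages does not hold: the path runs in one stage.

Now N8-C7 is the bond to watch, and the calculation has that at 75% of the stretch of the path in which the bonds change the electronic energy at B3LYP-D3(BJ)/def2-SVP in the gas phase is 87.7 kcal/mol above the complex of the two partners, with C7-C5 at 1.62 Å (bond order 0.87), N8-N3 at 1.54 Å (0.93), N8-C7 at 1.66 Å (0.60). The point at 75% of that stretch is not the path's end: its energy stands 57.4 kcal/mol above the minimum at the product end of the path. The calculation gives a reaction energy of 30.3 kcal/mol in electronic energy between the minima at the two ends of the path at B3LYP-D3(BJ)/def2-SVP in the gas phase.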